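`C1C[N+:7]([O-:9])=[CH:5]C1.C[C:4](C=O)=[CH2:2]>>C[C@:4]1(C=O)[O:9][N:7]2CCC[C@H:5]2[CH2:2]1`

`C1C[N+:7]([O-:9])=[CH:5]C1.C[C:4]([N+](=O)[O-])=[CH2:2]>>C[C@:4]1([N+](=O)[O-])[O:9][N:7]2CCC[C@H:5]2[CH2:2]1`

The two reactions shown share their class: either one, taken from left to right as drawn, is a 1,3-dipolar cycloaddition of a nitrone to an alkene.

Both left-hand sides hold the same cyclic nitrone, a five-membered ring in which N7 carries O9 and is double-bonded to C5, with a formal positive charge on N7 and a formal negative charge on O9. Its partner in both reactions is an alkene with a methylene end, C2, double-bonded to C4, and C4 bears a methyl group. Each right-hand side is one molecule, built from two five-membered rings that share N7 and C5: the ring of the nitrone and a new ring of O9, N7, C5, C2 and C4. Two bonds form, C5-C2 and O9-C4. C5-N7 drops to a single bond, C2-C4 drops to a single bond, and the formal charges on N7 and O9 are gone. C4 and C5 are stereocentres in the drawn products. One group separates the two reactions: the formyl member has a formyl group where the nitro member has a nitro group. On both sides of each reaction this group stands directly on C4, an atom whose bonds change; on the right-hand side C4 also holds O9, C2 and the methyl group.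

Gas phase and electronic energy are common to the four reaction energies; which member has the lower, that is the more negative, reaction energy is said only for differences above 1.0 kcal/mol; both reaction energies are defined alike: the difference between the separate, relaxed molecules of the two sides, with the left-hand side subtracted; the same structures, those optimised at B3LYP-D3(BJ)/def2-SVP, are used at both levels.

Taken at B3LYP/def2-SVP, the reaction energy is -17.4 kcal/mol in the formyl member's case and -25.6 kcal/mol in the nitro member's, so that the nitro member lies 8.2 kcal/mol lower.

At B3LYP-D3(BJ)/def2-SVP the reaction energy of the formyl member is -25.5 kcal/mol and that of the nitro member -34.0 kcal/mol; the two differ by 8.5 kcal/mol, with the nitro member the lower.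

Subtracting the formyl member's reaction energy from the nitro member's gives the energy of a formal exchange: the nitro member's reaction forwards, the formyl member's backwards.

On going from B3LYP/def2-SVP to B3LYP-D3(BJ)/def2-SVP the reaction energy of the formyl member shifts by -8.1 kcal/mol, the one of the nitro member by -8.4 kcal/mol; the difference reads -8.2 kcal/mol at B3LYP/def2-SVP and -8.5 kcal/mol at B3LYP-D3(BJ)/def2-SVP and so changes by 0.3 kcal/mol.

For this class the count runs over 542 pairs, which draw on 654 reactions: one reaction energy shifts by 7.2 kcal/mol and a pair's difference by 0.6 kcal/mol (median sizes); in eight pairs out of ten the difference changes by 1.2 kcal/mol at most; for the 382 pairs that can be ranked at B3LYP/def2-SVP, the ranking at B3LYP-D3(BJ)/def2-SVP is the same in 344, reversed in 2 and too close to call in 36; this pair is one of the pairs counted for the class.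

In the case of one more pair from this class, estimate the difference at B3LYP-D3(BJ)/def2-SVP by the one at B3LYP/def2-SVP; eight times out of ten the two lie within 1.2 kcal/mol; the ranking is kept in 344 of 382 ranked pairs; a difference changes by 0.6 kcal/mol in the median, a reaction energy on its own shifts by 7.2 kcal/mol: at least twice as much; the 1.2 kcal/mol reflects how the differences scatter, not how accurate either level is.

This pair's own difference changes by 0.3 kcal/mol between the two settings, within the rule's 1.2 kcal/mol; at B3LYP/def2-SVP as at B3LYP-D3(BJ)/def2-SVP, the lower reaction energy belongs to the nitro member.

How often such an estimate holds was counted on some computed cases of the class; for further cases it may hold less often.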